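`Fc1c(F)c(F)c(/[CH:8]=[CH:9]/[CH2:4][O:2][C:5](C(Cl)(Cl)Cl)=[NH:7])c(F)c1F`

A pentafluorophenyl ring sits on C8 and a trichloromethyl group on C5 in the step `Fc1c(F)c(F)c(/[CH:8]=[CH:9]/[CH2:4][O:2][C:5](C(Cl)(Cl)Cl)=[NH:7])c(F)c1F>>Fc1c(F)c(F)c([C@H:8]([NH:7][C:5](C(Cl)(Cl)Cl)=[O:2])[CH:9]=[CH2:4])c(F)c1F`. On the left, C8 and C9 share the double bond, C4 is a methylene group joined to O2, and C5 links O2 to N7 with a double bond to N7. On the right, N7 stands on C8, and the double bond lies between C9 and C4.

The step drawn here, read from left to right, is a [3,3]-sigmatropic rearrangement of an allylic imidate to an amide (the Overman type).

Which bonds change? N7-C8 forms and O2-C4 breaks. C5-O2 rises to a double bond and C4-C9 rises to a double bond; N7-C5 drops to a single bond and C9-C8 drops to a single bond. The six atoms O2, C4, C9, C8, N7 and C5 form the ring of the transition state, a chair.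

How much energy should the step release? The forecaster reasoned that the new carbon-oxygen double bond would make the amide the more stable side. It expected a cost from losing the conjugation of the alkene with the ring. The forecaster thought the electron-poor ring would reduce that cost, and it concluded that the step would be exothermic.

How high should the climb be? The forecaster reasoned that the oxygen-carbon bond would have to stretch considerably, and it thought the trichloromethyl group would reduce the nucleophilicity of the nitrogen.

Barriers are counted from the reactant at its lowest located minimum; unless something else is named they are given in electronic energy, in the gas phase, at ωB97M-V/def2-TZVP//B3LYP-D3(BJ)/def2-SVP. For this chair transition state the calculation finds a 37.2 kcal/mol barrier in electronic energy above the reactant at its lowest located minimum at ωB97M-V/def2-TZVP//B3LYP-D3(BJ)/def2-SVP in the gas phase. The blind forecast of 28.0 kcal/mol for the barrier in electronic energy above the reactant at its lowest located minimum at ωB97M-V/def2-TZVP//B3LYP-D3(BJ)/def2-SVP in the gas phase was 9.2 kcal/mol too low.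

Which kind of energy does that number belong to? The first correction brings a 35.8 kcal/mol barrier in electronic energy with zero-point energy above the reactant at its lowest located minimum at ωB97M-V/def2-TZVP//B3LYP-D3(BJ)/def2-SVP in the gas phase. Enthalpy brings a 35.4 kcal/mol barrier in enthalpy above the reactant at its lowest located minimum at ωB97M-V/def2-TZVP//B3LYP-D3(BJ)/def2-SVP in the gas phase. Next comes a 37.8 kcal/mol barrier in free energy (harmonic, 1 atm) above the reactant at its lowest located minimum at ωB97M-V/def2-TZVP//B3LYP-D3(BJ)/def2-SVP in the gas phase. Going from electronic energy to free energy (harmonic, 1 atm) at B3LYP-D3(BJ)/def2-SVP in the gas phase moves the barrier, counted from the reactant at its lowest located minimum, by 0.6 kcal/mol, which counts as about the same. The treatment of low modes gives a 37.0 kcal/mol barrier in free energy (low modes after Grimme, 1 atm) above the reactant at its lowest located minimum at ωB97M-V/def2-TZVP//B3LYP-D3(BJ)/def2-SVP in the gas phase.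

The standard state is the reference pressure or concentration to which a free energy is referred. The second standard state gives a 37.8 kcal/mol barrier in free energy (harmonic, 1 M) above the reactant at its lowest located minimum at ωB97M-V/def2-TZVP//B3LYP-D3(BJ)/def2-SVP in the gas phase. With the low modes treated as before, it gives a 37.0 kcal/mol barrier in free energy (low modes after Grimme, 1 M) above the reactant at its lowest located minimum at ωB97M-V/def2-TZVP//B3LYP-D3(BJ)/def2-SVP in the gas phase.

From where is the climb counted? So far the zero was the reactant at its lowest located minimum. The path itself starts at another point, and there the calculation has a 36.6 kcal/mol barrier in electronic energy above the minimum at the reactant end of the path at ωB97M-V/def2-TZVP//B3LYP-D3(BJ)/def2-SVP in the gas phase.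

Where does the step lead? The calculation gives a reaction energy of -12.8 kcal/mol in electronic energy between the minima at the two ends of the path at B3LYP-D3(BJ)/def2-SVP in the gas phase. The path ends with a reaction energy of -12.2 kcal/mol in electronic energy between the minima at the two ends of the path at ωB97M-V/def2-TZVP//B3LYP-D3(BJ)/def2-SVP in the gas phase. The two sides show a reaction energy of -14.2 kcal/mol in electronic energy between the separate, relaxed molecules of the two sides at ωB97M-V/def2-TZVP//B3LYP-D3(BJ)/def2-SVP in the gas phase. The blind forecast of -15.0 kcal/mol for the reaction energy in electronic energy between the separate, relaxed molecules of the two sides at ωB97M-V/def2-TZVP//B3LYP-D3(BJ)/def2-SVP in the gas phase was 0.8 kcal/mol too low, which counts as a hit.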